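The question: for the step `c1ccc([C:4]#[N+:9][S-:1])cc1.COB(OC)[C:3]#[CH:7]>>COB(OC)[c:3]1[s:1][n:9][c:4](-c2ccccc2)[cH:7]1`, how high is the barrier, how long are the two forming bonds at the transition state, and what position does that transition state take along the path?

On seeing the structures the forecaster reasoned that the nitrile sulfide was a high-energy, weakly bound dipole and that its barrier should be reduced on that account. The step drawn here, read from left to right, is a 1,3-dipolar cycloaddition of a nitrile sulfide to an alkyne. Partner A is `[S-:1][N+:9]#[C:4]c1ccccc1`, which bears S1, C4 and N9, and partner B is `[CH:7]#[C:3]B(OC)OC`, which bears C3 and C7. The drawn product carries the phenyl group on C4 and the boron group on C3, with S1 bonded to N9, and C7 keeps its hydrogen. C4-C7 and S1-C3 close the ring. C4-N9 and C7-C3 are the drawn triple bonds of the two partners, and in the product both stand inside the ring.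

The forecaster mistakenly thought that the empty orbital on boron would leave C3 electron-poor, whereas such a π acceptor makes the far carbon, C7, the electrophilic end. From that premise it reasoned that an attraction between sulfur and the boron-bearing carbon should bring the barrier down further. The forecaster expected C4-C7 to be the more advanced contact at the saddle point, since it would join two small atoms. It reasoned that sulfur's size should leave S1-C3 the longer contact. The forecaster judged that both distances would remain well beyond their final values and that the alkyne would be only slightly bent. It concluded that the transition state should sit between early and late, a place it called central.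

Now to the answer from the calculation, beginning with the energies. Unless something else is named, barriers are counted from the complex of the two partners and given in enthalpy, in the gas phase, at ωB97M-V/def2-TZVP//B3LYP-D3(BJ)/def2-SVP. The path runs in one stage, and it ends on a reaction energy of -72.7 kcal/mol in enthalpy between the minima at the two ends of the path at ωB97M-V/def2-TZVP//B3LYP-D3(BJ)/def2-SVP in the gas phase. For the climb to the saddle point, the calculation gives a barrier that comes to 15.2 kcal/mol in enthalpy above the complex of the two partners at ωB97M-V/def2-TZVP//B3LYP-D3(BJ)/def2-SVP in the gas phase. The blind forecast of 12.0 kcal/mol for the barrier in enthalpy above the complex of the two partners at ωB97M-V/def2-TZVP//B3LYP-D3(BJ)/def2-SVP in the gas phase lies 3.2 kcal/mol under the calculated value.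

What do the two contacts measure? The optimised structure has C4-C7 measuring 2.20 Å at the transition state, to be set beside C4-C7 measuring 1.43 Å at the product end of the path. The blind forecast of 2.25 Å for C4-C7 at the transition state is 0.05 Å longer than the calculated value and counts as a hit. The sulfur contact comes next, with S1-C3 measuring 2.92 Å, to be set beside S1-C3 measuring 1.74 Å at the product end of the path. The blind forecast of 2.55 Å for S1-C3 at the transition state is 0.37 Å shorter than the calculated value.

Where do the two partners stand in orbital energy? Partner A has the HOMO of partner A at -5.7 eV at B3LYP-D3(BJ)/def2-SVP and the LUMO of partner A at -1.9 eV at B3LYP-D3(BJ)/def2-SVP. Partner B has the HOMO of partner B at -7.7 eV at B3LYP-D3(BJ)/def2-SVP and the LUMO of partner B at -0.4 eV at B3LYP-D3(BJ)/def2-SVP. The gap from the HOMO of partner A to the LUMO of partner B at B3LYP-D3(BJ)/def2-SVP, 5.3 eV, is smaller than the gap from the HOMO of partner B to the LUMO of partner A at B3LYP-D3(BJ)/def2-SVP, 5.7 eV.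

Does charge pass between the partners on the way up? The bond orders are of Wiberg's kind, in the IAO basis and the charges are IAO charges, at B3LYP-D3(BJ)/def2-SVP. Partner A has given up 0.08 e of charge at the transition state, and partner B has taken up 0.08 e of charge at the transition state. Atom by atom, the sulfur end shows S1 with a charge of -0.12 e at the reactant end of the path, then S1 with a charge of 0.05 e at the transition state. The carbon that meets it shows C3 with a charge of -0.16 e at the reactant end of the path, then C3 with a charge of -0.12 e at the transition state. At the other contact the dipole carbon shows C4 with a charge of 0.14 e at the reactant end of the path, then C4 with a charge of 0.12 e at the transition state. The terminal alkyne carbon shows C7 with a charge of -0.19 e at the reactant end of the path, then C7 with a charge of -0.23 e at the transition state.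

The last part of the question concerns how far the bonding has come at the saddle point. The new contacts stand at a bond order of 0.27 for C4-C7 and a bond order of 0.16 for S1-C3. The two drawn triple bonds stand at a bond order of 2.14 for C4-N9 and a bond order of 2.59 for C7-C3. C4-C7 has made 22% of its change in bond order, and S1-C3 has made 14% of its change in bond order. The two forming bonds have made 18% of their change in bond order on average, with a synchronicity of 0.78 at the transition state. The blind forecast that the transition state would be central does not hold: the saddle point is early.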